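The two reactions share one dienophile, `[CH2:8]=[C:9](C)C(C)=O`, whose substituted alkene carbon C9 carries a methyl group and an acetyl group, while its other alkene carbon C8 is a plain methylene end. The diene differs in one group: a chlorine atom in `[CH2:4]=[CH:5]/[CH:7]=[CH:3]/Cl`, the chloro member, and a nitro group in `[CH2:4]=[CH:5]/[CH:7]=[CH:3]/[N+](=O)[O-]`, the nitro member. That group stands on C3, a terminus of the diene and itself an atom that takes on a new bond. C3-C8 forms, and C4-C9 forms at the unsubstituted methylene end. C5-C7 rises to a double bond, while C4-C5, C7-C3 and C9-C8 drop to single bonds. In both members the reacting atoms form a ring of six atoms at the transition state, which is endo, with the acetyl carbonyl group s-cis to the C9-C8 double bond.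

From the structures alone, the forecaster reasoned that the chloro group would leave the diene reasonably nucleophilic. The forecaster expected the nitro group to pull electron density out of the diene and to deplete C3 in particular. The forecaster argued that an acceptor on the diene paired with an acceptor on the dienophile would be a mismatch. The forecaster concluded that the chloro member would have the lower barrier, and that the mismatch would open a gap between the two members.

Unless something else is named, an energy here is an electronic energy at ωB97M-V/def2-TZVP on geometries from B3LYP-D3(BJ)/def2-SVP in the gas phase, and a barrier is counted from the separated molecules. The blind forecast that the chloro member would have the lower barrier does not hold: the barrier in electronic energy above the separated molecules at ωB97M-V/def2-TZVP//B3LYP-D3(BJ)/def2-SVP in the gas phase for the chloro member, 19.6 kcal/mol, is higher than that for the nitro member, 18.4 kcal/mol. Turning to the size of the separation, the blind forecast of 3.0 kcal/mol for the gap by which the chloro member would lie below the other, both barriers taken in electronic energy above the separated molecules at ωB97M-V/def2-TZVP//B3LYP-D3(BJ)/def2-SVP in the gas phase, came out 4.2 kcal/mol too large. Set side by side in the calculation, the barrier in electronic energy above the separated molecules at ωB97M-V/def2-TZVP//B3LYP-D3(BJ)/def2-SVP in the gas phase of the nitro member lies 1.2 kcal/mol below that of the chloro member.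

That leaves the two transition states themselves. By bond order is meant the Wiberg bond order in the IAO basis, by charge the IAO charge, at B3LYP-D3(BJ)/def2-SVP. The transition state is early in both members. The group stands on C3, and the bond to ask about next is C3-C8, set against C4-C9 at the other terminus. In the optimised structure, at the transition state of the chloro member, C3-C8 is further along than C4-C9. Across the pair, the two members are about the same in the share of its change in bond order that C4-C9 has made, the share of its change in bond order that C3-C8 has made, the charge on C4, the charge on C9 and the charge on C8, all at the transition state. One reacting atom remains, the carbon that bears the group. At C3 itself, the charge on C3 at the transition state of the nitro member, -0.07 e, is more positive than that at the transition state of the chloro member, -0.11 e.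

Each product is a ring of six carbon atoms, drawn with C5-C7 as its double bond, the varied group on C3, and the methyl and acetyl groups on C9. For the step as a whole, the reaction energy in electronic energy between the separate, relaxed molecules of the two sides at ωB97M-V/def2-TZVP//B3LYP-D3(BJ)/def2-SVP in the gas phase for the chloro member, -44.7 kcal/mol, and that for the nitro member, -43.9 kcal/mol, are about the same. How far does the effect on the barrier hang on the method? The barrier in electronic energy above the separated molecules at B3LYP-D3(BJ)/def2-SVP in the gas phase for the chloro member, 12.8 kcal/mol, is higher than that for the nitro member, 11.5 kcal/mol.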